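`FC(F)[C:1]#[N+:8][S-:5].COC(=O)[C:7](SC)=[CH2:2]>>COC(=O)[C@:7]1(SC)[C:1](C(F)F)=[N:8][S:5][CH2:2]1`

`N#CC[C:1]#[N+:8][S-:5].COC(=O)[C:7](SC)=[CH2:2]>>COC(=O)[C@@:7]1(SC)[C:1](CC#N)=[N:8][S:5][CH2:2]1`

The two reactions shown share their class: either one, taken from left to right as drawn, is a 1,3-dipolar cycloaddition of a nitrile sulfide to an alkene.

Both reactions start from the same alkene, and both end in the same kind of ring. On the left-hand side of each stands that alkene, in which a terminal methylene carbon C2 is doubly bonded to C7 and C7 bears a methylthio group and a methyl ester group. Beside it stands a nitrile sulfide, in which C1 is triply bonded to N8 and N8 carries S5. The nitrile sulfide has a positive formal charge on N8 and a negative one on S5. The right-hand side of each reaction is one neutral molecule with a five-membered ring. That ring runs from C7 through C1, N8, S5 and C2 back to C7. The new bonds are these: C1-C7 forms and S5-C2 forms. C7-C2 drops to a single bond, the triple bond C1-N8 is a double bond on the right-hand side, and the formal charges are gone. The one group that is changed is the substituent on C1: a difluoromethyl group in the difluoromethyl member, a cyanomethyl group in the cyanomethyl member. On both sides of each reaction this group sits directly on C1, an atom whose bonds change. In the cyanomethyl member a methylene carbon separates the cyano group from C1.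

The level B3LYP-D3(BJ)/def2-SVP and the gas phase are common to the four reaction energies; either member's reaction energy is a difference between the separate, relaxed molecules of the two sides: right-hand side less left-hand side; the same structures, optimised at B3LYP-D3(BJ)/def2-SVP, are used for both kinds of energy, and the harmonic frequencies come from that level; lower means more negative or less positive, and a lower member is named only where the two differ by more than 1.0 kcal/mol; in the free energies the temperature is 298.15 K and each molecule is an ideal gas at 1 atm; where two molecules become one, the free motion of two is traded for vibration in one, and the entropy so lost puts the reaction energy in free energy above the electronic one. The difluoromethyl member has a reaction energy of -48.0 kcal/mol in electronic energy, the cyanomethyl member one of -50.0 kcal/mol: the cyanomethyl member is lower in reaction energy by 2.0 kcal/mol. The reaction energies in free energy are -29.6 kcal/mol (the difluoromethyl member) and -31.5 kcal/mol (the cyanomethyl member): the cyanomethyl member is lower in reaction energy by 1.9 kcal/mol. The difference, the cyanomethyl member's reaction energy less the difluoromethyl member's, is what a formal exchange would cost or give: the cyanomethyl member's reaction forwards together with the difluoromethyl member's backwards. As the kind of energy changes, the difluoromethyl member's reaction energy shifts by +18.4 kcal/mol, the cyanomethyl member's by +18.5 kcal/mol; that takes the difference from -2.0 kcal/mol to -1.9 kcal/mol: a change of 0.1 kcal/mol. From 621 reactions of this class 1,131 pairs were formed and counted: signs aside, the median is 17.4 kcal/mol for a reaction energy's shift and 0.7 kcal/mol for a difference's change, and 1.4 kcal/mol bounds the change in eight pairs out of ten; 879 pairs can be ranked in electronic energy, and in free energy the ranking is unchanged in 802, reversed in none and lost, as too close, in 77; that count includes this pair. If the pair is a new one of this class, the difference in electronic energy is kept as the estimate in free energy, with 1.4 kcal/mol either way covering eight cases out of ten; the lower member stays the lower in 802 of 879 pairs that can be ranked; one reaction energy alone shifts by 17.4 kcal/mol in the median, at least double the 0.7 kcal/mol of a difference; agreement between the two settings is counted; the accuracy of the harmonic treatment is a separate matter. Held against that rule, this pair's difference changes by 0.1 kcal/mol, within the rule's 1.4 kcal/mol; in electronic energy as in free energy, the lower reaction energy belongs to the cyanomethyl member.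

How often such an estimate holds was counted on some computed cases of the class; for further cases it may hold less often.

The electronic reaction energies are better taken from ωB97M-V/def2-TZVP, which on the same geometries gives -55.5 kcal/mol for the difluoromethyl member and -57.1 kcal/mol for the cyanomethyl member.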